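Question: for the step `C(N(C(c1nc(C2CCN(C(c3c(n(nc3)-c3ccccc3)C)=O)CC2)sc1)=O)c1[c:3]c(ccc1OC)C(=O)N)[CH:1]=[CH2:9]>>n1(-c2ccccc2)c(c(C(N2CCC(CC2)c2scc(n2)C(=O)N2c3c(OC)ccc([c:3]3[CH2:9][CH:1]C2)C(=O)N)=O)cn1)C`, how long is the forming bond at the saddle point, and how large is the barrier?

In the reactant, C3 is the ring carbon that carries the unpaired electron. It lies between the ring carbon holding the primary amide group and the ring carbon holding the nitrogen. The methoxy group stands on the next ring carbon beyond that nitrogen-bearing carbon. The nitrogen carries the thiazole carbonyl group and the allyl group, whose alkene has C1 as its inner carbon and C9 as its terminal methylene. Between the two drawn structures, C9-C3 forms and C9-C1 falls to a single bond, and the product has its unpaired electron on C1. What happens here is a closure of a six-membered ring by an aryl radical on an allyl group.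

From the structures one would expect C3 to be a very reactive radical. The forecaster reasoned that trading a weak pi bond for a strong single bond to a ring carbon should give an early transition state and a small electronic barrier. The forecaster argued that the short tether should make it hard for C3 to reach C9, and it expected this to add to the barrier. Freezing the allyl rotors should add further to the free energy. The forecaster concluded that an early transition state should keep C9-C3 long, though it expected the ring constraint to tighten that bond slightly.

The computed saddle point shows C9-C3 at 2.33 Å at the saddle and C9-C1 at 1.35 Å in the transition state. The guess of 2.30 Å for C9-C3 came out 0.03 Å too short. For the alkene bond, the calculation gives a C9-C1 distance of 1.32 Å in the path's first minimum and C9-C1 at 1.49 Å at the product end. The new bond in the product stands at C9-C3 at 1.51 Å at the path's product end.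

Now the energies: values are gas-phase free energy (low modes after Grimme, 298 K, 1 atm), measured from the path's first minimum. The origin of both geometries and energies is a neural network potential, OrbMol v2. The height of the step comes out as a 3.8 kcal/mol barrier. The blind guess of 9.5 kcal/mol for the barrier proved 5.7 kcal/mol too high. For the step as a whole, the computation finds a -39.8 kcal/mol reaction energy, from one end of the path to the other. The barrier is that of a single initial conformer. The potential mimics ωB97M-V/def2-TZVPD.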